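The forecaster had the structures, the bonds that change, the level, the medium and the question before it, and it had no number of the calculation. The step in view is `CCC(=O)[N-:6][N+:4](C)=[CH2:5].C[Se][CH:3]=[CH2:1]>>CCC(=O)[N:6]1[N:4](C)[CH2:5][CH2:1][C@H:3]1[Se]C`. As drawn, from left to right, this step is a 1,3-dipolar cycloaddition of an azomethine imine to an alkene. Partner A is `[CH2:5]=[N+:4](C)[N-:6]C(=O)CC`, which bears N4, C5 and N6, and partner B is `[CH2:1]=[CH:3][Se]C`, which bears C1 and C3.

In partner A, N4 carries a methyl group and a formal positive charge, and it is joined by a double bond to the methylene carbon C5 and by a single bond to N6. N6 carries a formal negative charge and a propanoyl group. In partner B, a methylseleno group stands on C3, which is joined by a double bond to the terminal carbon C1. Two bonds form, C5-C1 and N6-C3, while C5-N4 and C1-C3 each drop to a single bond. The product holds a five-membered ring with two adjacent nitrogens, and the methylseleno group stands on the ring carbon next to the acylated nitrogen.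

The forecaster judged C5 to be the most electrophilic site of partner A. The forecaster reasoned that C1 would be the nucleophilic end of partner B, and that selenium lone pairs could help C3 carry developing positive charge. The C5-C1 bond should therefore be the better developed of the two at the saddle point, with N6-C3 trailing. The forecaster judged selenium to be a softer and somewhat weaker donor than oxygen. The difference between the two contacts should then be noticeable but not extreme, and the forecaster assigned a length to each contact on that reasoning.

For the barrier, the forecaster argued that the acyl group on N6 would delocalize the anionic charge and temper the reactivity of partner A. The methylseleno group was expected to make partner B a reasonable donor. The forecaster reasoned that these two effects would settle the barrier above the complex of the two partners. The forecaster pictured forming bonds still short of their final lengths at the saddle point, along with a substantially developed C5-C1 contact. The forecaster assumed a strongly exothermic reaction as well. From all this, the forecaster concluded that the transition state would be central.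

In the calculation, the path runs in one stage. The saddle point on this path has the exo shape. The optimised structure has a C5-C1 distance of 2.15 Å at the transition state, and the forecast of 2.15 Å for C5-C1 proved exactly right, which counts as a hit. The second contact comes out as an N6-C3 distance of 2.44 Å, and the forecast of 2.55 Å for N6-C3 proved 0.11 Å too long, which counts as a hit. The finished ring carries a C5-C1 distance of 1.53 Å at the product end of the path and an N6-C3 distance of 1.45 Å.

The next question concerns the progress of the bonds. The bond orders are of Wiberg's kind, in the IAO basis and the charges are IAO charges, at B3LYP-D3(BJ)/def2-SVP. The saddle point has a C5-C1 bond order of 0.39 at the transition state and an N6-C3 bond order of 0.21. The two bonds drawn double in the partners stand at a C5-N4 bond order of 1.38 and a C1-C3 bond order of 1.54. C5-C1 stands at 39% of its change in bond order, and N6-C3 stands at 21% of its change in bond order. The two forming bonds have made 30% of their change in bond order on average, and the calculation assigns a synchronicity of 0.70 at the transition state. C5-C1 is further along than N6-C3 at the transition state. The blind forecast that the transition state would be central does not hold: the transition state is early.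

As for the charge between the partners, partner A has taken up 0.06 e of charge at the transition state, and partner B has given up 0.06 e of charge at the transition state.

The energies come next. The level is PBE0-D3(BJ)/def2-TZVP//B3LYP-D3(BJ)/def2-SVP in the gas phase, the energies are given in electronic energy and a barrier is counted from the complex of the two partners, unless something else is named. Among the frontier orbitals, the gap from the HOMO of partner B to the LUMO of partner A at B3LYP-D3(BJ)/def2-SVP, 4.0 eV, is smaller than the gap from the HOMO of partner A to the LUMO of partner B at B3LYP-D3(BJ)/def2-SVP, 6.2 eV. On the way to the transition state each partner is distorted, and the electronic distortion energy of partner A at B3LYP-D3(BJ)/def2-SVP in the gas phase, 15.3 kcal/mol, is larger than that of partner B, 6.0 kcal/mol. Against this distortion stands an electronic interaction energy of -14.8 kcal/mol between the two distorted partners at the transition state at B3LYP-D3(BJ)/def2-SVP in the gas phase. The step as a whole has a reaction energy of -43.4 kcal/mol between the minima at the two ends of the path, in electronic energy at PBE0-D3(BJ)/def2-TZVP//B3LYP-D3(BJ)/def2-SVP in the gas phase.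

The remaining quantity is the height of the saddle point. On the geometries optimised at B3LYP-D3(BJ)/def2-SVP, the saddle point's and those of the minima on both sides, the barrier in electronic energy above the complex of the two partners in the gas phase comes to 10.6 kcal/mol at B3LYP-D3(BJ)/def2-SVP, 10.2 kcal/mol at B3LYP-D3(BJ)/6-31G(d), 13.0 kcal/mol at M06-2X/6-31G(d), 15.0 kcal/mol at M06-2X/def2-TZVP and 10.4 kcal/mol at PBE0-D3(BJ)/def2-TZVP. The blind forecast of 12.0 kcal/mol for the barrier in electronic energy above the complex of the two partners at PBE0-D3(BJ)/def2-TZVP//B3LYP-D3(BJ)/def2-SVP in the gas phase proved 1.6 kcal/mol too high, which counts as a hit.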